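In `C[C@:9]1(c2ccncc2)[CH2:1][O:3][C:7]1=O>>C[C:9](c1ccncc1)=[C:7]=O.[CH2:1]=[O:3]`, what becomes of the bonds C9-C1 and O3-C7, what stands on each side, and what sits at the reacting atoms?

As drawn, from left to right, this step is a [2+2] cycloreversion of a beta-lactone to a ketene and a carbonyl compound.

C9-C1 and O3-C7 break, and these are the two bonds lost from the ring. C9-C7 rises to a double bond, and C1-O3 rises to a double bond. No pair of atoms that is unbonded on the left is bonded on the right. The reactant is a beta-lactone whose ring has four atoms: C9, C1, O3 and C7. C9 bears a methyl group and a pyridine ring, joined through the ring carbon opposite the ring nitrogen, and it is drawn as a stereocentre. C1 is a methylene carbon. C7 is the carbonyl carbon of the lactone, with a double bond to an oxygen outside the ring. The right side holds two separate molecules. One is the ketene, in which C7 stands between C9 and its oxygen with a double bond to each, and C9 carries the methyl group and the pyridine ring. The ketene holds no stereocentre. The other molecule is formaldehyde, made up of C1 with its two hydrogens and O3.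

Each reaction energy is taken between the separate, relaxed molecules of the two sides; both levels are run on one set of geometries, from B3LYP-D3(BJ)/def2-SVP; all energies are electronic energies in the gas phase. From M06-2X/def2-TZVP to ωB97M-V/def2-TZVP this step's reaction energy goes from 33.8 kcal/mol to 36.0 kcal/mol; that is a shift of +2.2 kcal/mol. In this class, with 167 steps counted, shifts run from +1.0 kcal/mol to +2.1 kcal/mol in eight cases of ten, with a median of +1.6 kcal/mol; this step is among those counted and lies over that span. For a further step in this class, the estimate of the reaction energy at ωB97M-V/def2-TZVP is the value at M06-2X/def2-TZVP plus 1.6 kcal/mol, usually to within 0.6 kcal/mol (how far the span above reaches from its median); the margin is on the shift between the two levels alone, not on how accurate either level is. Worked on this step, 33.8 kcal/mol plus 1.6 kcal/mol makes 35.4 kcal/mol, where ωB97M-V/def2-TZVP gives 36.0 kcal/mol, 0.6 kcal/mol away, inside the margin; since the margin is the span's longer side, a step beyond the end nearer the median can still lie inside it.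

How often such an estimate holds was counted on some computed cases of the class; for further cases it may hold less often.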